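`C[N+:5](=[CH2:4])[N-:8]C(=O)C(F)(F)F.C1CC1[CH:3]=[CH2:7]>>C[N:5]1[CH2:4][C@H:3](C2CC2)[CH2:7][N:8]1C(=O)C(F)(F)F`

`C[N+:5](=[CH2:4])[N-:8]C(=O)C(F)(F)F.COC(=O)O[CH:3]=[CH2:7]>>COC(=O)O[C@H:3]1[CH2:4][N:5](C)[N:8](C(=O)C(F)(F)F)[CH2:7]1`

The pair shown is made of two reactions of a single class: each time, from left to right as drawn, a 1,3-dipolar cycloaddition of an azomethine imine to an alkene.

Both the cyclopropyl member and the methoxycarbonyloxy member start from the same azomethine imine on the left-hand side. In it the methylene carbon C4 is double-bonded to N5, which carries a methyl group and the formal positive charge, and N5 is joined to N8, which carries the trifluoroacetyl group and the formal negative charge. The other molecule on the left is in each case an alkene: the terminal methylene carbon C7 is double-bonded to C3, and C3 bears one hydrogen and one substituent. On the right stands a single molecule, a saturated five-membered ring of three carbons and two nitrogens, and it carries no formal charges. The ring runs N5, C4, C3, C7, N8 and back to N5. The right-hand side has two bonds that the left-hand side has not: C4-C3 forms, and N8-C7 forms. C4-N5 drops to a single bond, and C3-C7 drops to a single bond. The one group that changes is the substituent on C3. In the cyclopropyl member it is a cyclopropyl ring, attached through one of its carbons; in the methoxycarbonyloxy member it is a methoxycarbonyloxy group, attached through an oxygen. On both sides of each reaction that group stands directly on C3, an atom whose bonds change: on the left at one end of the alkene, on the right on the ring carbon between C4 and C7.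

The same structures, optimised at B3LYP-D3(BJ)/def2-SVP, are used for both kinds of energy, and the harmonic frequencies come from that level; which member has the lower, that is the more negative, reaction energy is said only for differences above 1.0 kcal/mol; the four reaction energies are computed at B3LYP-D3(BJ)/def2-SVP for the gas phase; either member's reaction energy is a difference between the separate, relaxed molecules of the two sides: right-hand side less left-hand side; the zero-point-corrected energy of a molecule is its electronic energy together with what its harmonic vibrations hold at absolute zero.

The cyclopropyl member has a reaction energy of -43.4 kcal/mol in electronic energy, the methoxycarbonyloxy member one of -46.1 kcal/mol; the difference comes to 2.7 kcal/mol, and the lower value belongs to the methoxycarbonyloxy member.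

In the zero-point-corrected energy the cyclopropyl member shows a reaction energy of -38.5 kcal/mol, the methoxycarbonyloxy member one of -41.5 kcal/mol; the difference comes to 3.0 kcal/mol, and the lower value belongs to the methoxycarbonyloxy member.

The difference, the methoxycarbonyloxy member's reaction energy less the cyclopropyl member's, is itself a reaction energy: that of a formal exchange, the methoxycarbonyloxy member's reaction run forwards and the cyclopropyl member's run backwards.

From electronic energy to the zero-point-corrected energy, +4.9 kcal/mol is the shift of the cyclopropyl member's reaction energy and +4.6 kcal/mol that of the methoxycarbonyloxy member's; with its sign, the difference is -2.7 kcal/mol before and -3.0 kcal/mol after the change, 0.3 kcal/mol apart.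

For this class the count runs over 288 pairs, which draw on 303 reactions: one reaction energy shifts by 4.9 kcal/mol and a pair's difference by 0.2 kcal/mol (median sizes); in eight pairs out of ten the difference changes by 0.5 kcal/mol at most; 200 pairs can be ranked in electronic energy, and in the zero-point-corrected energy the ranking is unchanged in 184, reversed in none and lost, as too close, in 16; this pair is one of the pairs counted for the class.

On a further pair from this class, take the difference as it stands in electronic energy and use that value in the zero-point-corrected energy: eight pairs out of ten stay within 0.5 kcal/mol; in 184 of the 200 ranked pairs the lower member stays the same; single reaction energies are shifted at least twice as much, 4.9 kcal/mol against 0.2 kcal/mol in the median; the 0.5 kcal/mol reflects how the differences scatter, not how accurate the harmonic treatment is.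

Held against that rule, this pair's difference changes by 0.3 kcal/mol, within the rule's 0.5 kcal/mol; the ranking is the same both times: the methoxycarbonyloxy member lies lower in electronic energy and in the zero-point-corrected energy.

How often such an estimate holds was counted on some computed cases of the class; for further cases it may hold less often.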